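Student: What has to happen for `[H]/N=N/NCC(C)(C)O` to become `CC(=O)CNN(C)N` in a single step, and how high is the barrier?

Tutor: Read the drawn structures before anything else. With labels the step is `[H]/[N:9]=[N:5]/[NH:7]C[C:1](C)([OH:8])[CH3:4]>>C[C:1](C[NH:7][N:5]([NH2:9])[CH3:4])=[O:8]`. C1 is a carbon that bears the hydroxyl group, O8 with H8, two methyl groups, one of them C4, and a methylene group. That methylene group is bonded to N7, and N7 opens a chain of three nitrogens: N7, then N5, then the terminal N9, with a double bond drawn between N5 and N9.

Now set the product beside the reactant. N9-H8 forms and C4-N5 forms. O8-H8 breaks and C1-C4 breaks. C1-O8 rises to a double bond, and N5-N9 drops to a single bond. The six atoms C1, C4, N5, N9, H8 and O8 make up the ring of the transition state. A hydrogen and a methyl group change partners across that ring.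

What would one say from the structures alone? A forecaster who saw only the structures reasoned that moving a methyl group should be harder than moving a hydrogen. It pictured the methyl carbon bridging C1 and N5 through two long partial bonds, and it expected such a transfer of carbon to be costly. The forecaster judged N5 to be a weak nucleophile, and it expected a high barrier for that reason too. For the geometry, the forecaster reasoned that the hydrogen transfer should be only partly advanced, with N9-H8 still long. It thought that the oxygen, growing alkoxide-like, would be what pushes the methyl group off C1. The forecaster argued that C1-C4 would have to be almost broken for the methyl group to bridge, so it expected the carbon-carbon cleavage to be the further advanced of the two.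

Now the saddle point itself. The calculation gives N9-H8 at 1.05 Å and C4-N5 at 2.37 Å and O8-H8 at 1.66 Å and C1-C4 at 2.30 Å at the transition state. On the new bond to hydrogen: the forecast of 1.35 Å for N9-H8 was 0.30 Å too long. On the breaking carbon-carbon bond: the forecast of 2.05 Å for C1-C4 was 0.25 Å too short.

Lengths of unlike bonds are awkward to set against each other, and bond orders help here. A word on what they mean: the bond orders are of Wiberg's kind, in the IAO basis and the charges are IAO charges, at B3LYP-D3(BJ)/def2-SVP on the data set's geometries. On the hydrogen side of the ring, N9-H8 stands at 81% of its change in bond order at the transition state, and O8-H8 stands at 83% of its change in bond order. On the methyl side, C1-C4 stands at 62% of its change in bond order, and C4-N5 stands at 33% of its change in bond order. For the methyl carbon the calculation finds that at the transition state, C4-N5 is less advanced than C1-C4. What charge does that carbon carry between its two partners? The calculation gives a charge of -0.58 e on C4 at the transition state and a charge of 0.32 e on C1. On the pair C1-C4 and N9-H8: the blind forecast that C1-C4 would be further along than N9-H8 at the transition state does not hold: N9-H8 is further along than C1-C4 at the transition state. Over the whole ring, on average the four forming and breaking bonds stand at 65% of their change in bond order at the transition state, and the transition state is late.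

Only now the energies, and a convention is needed for them: the level is B3LYP-D3/TZVP in the gas phase and the energies are given in electronic energy, unless something else is named; a barrier is counted from the reactant as the data set optimised it on its own. The RGD1 data set gives the energies, at B3LYP-D3/TZVP; ours, on the set's geometries, are the bond orders and charges, at B3LYP-D3(BJ)/def2-SVP; the set assigned the saddle point to this reaction with a trained classifier, and it reports no path followed from it at a DFT level. For the forward direction the calculation gives a barrier of 71.3 kcal/mol in electronic energy at B3LYP-D3/TZVP in the gas phase (above the reactant as the data set optimised it on its own). On that height: the blind forecast of 45.0 kcal/mol for the barrier in electronic energy at B3LYP-D3/TZVP in the gas phase (above the reactant as the data set optimised it on its own) was 26.3 kcal/mol too low. How do the two sides compare? The calculation gives a reaction energy in electronic energy at B3LYP-D3/TZVP in the gas phase (between the molecules of the two sides, each as the data set optimised it on its own) that comes to 4.9 kcal/mol. For the way back it gives a reverse barrier of 66.3 kcal/mol in electronic energy at B3LYP-D3/TZVP in the gas phase (above the product as the data set optimised it on its own).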